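How does this furan compound rearrange, and how high is the barrier of that step?

Begin with the ring of atoms in which the bonds change at the transition state, and keep the reaction as drawn beside it: `c1coc([C@H:9]([CH2:6][CH:4]=[CH2:8])[CH:1]=[CH2:5])c1>>c1coc(/[CH:9]=[CH:1]\[CH2:5][CH2:8][CH:4]=[CH2:6])c1`. At the transition state the reacting atoms C5, C1, C9, C6, C4 and C8 form a ring of six atoms, and its shape is a boat.

Now read those atoms off the reactant. C9 is a stereocentre: it bears one hydrogen, the furan ring, a vinyl group made of C1 and C5, and an allyl group made of C6, C4 and C8. Walk along the chain from one end. C5 is doubly bonded to C1, C1 is joined to C9, C9 to C6, C6 to C4, and C4 is doubly bonded to C8. So a double bond stands at each end of a chain of six carbons, and the single bond C6-C9 lies in the middle. The two methylene ends, C5 and C8, are the atoms that can meet across the chain.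

This is a Cope rearrangement. C8-C5 forms and C6-C9 breaks. C1-C5 drops to a single bond, and C8-C4 drops to a single bond as well. C9-C1 rises to a double bond, and C4-C6 rises to a double bond. In the product the furan ring carries the new double bond at C9, drawn cis, and C9 is a stereocentre no more. The chain runs on through C5 and C8 to a new methylene end at C6. The furan ring is drawn the same on both sides.

What does passing through that boat cost?

No structure was relaxed in a solvent: each number there rests on single points at the gas-phase geometries and is set against the gas phase; energies are electronic, at B3LYP-D3(BJ)/def2-SVP, the barrier counted from the minimum at the reactant end of the path; 0.5 kcal/mol or less counts as about the same. For this Cope rearrangement the calculation finds a barrier of 33.5 kcal/mol in the gas phase. The conductor-like model raises the barrier by 0.8 kcal/mol in acetonitrile and raises it by 0.4 kcal/mol in toluene: the second counts as about the same as in the gas phase. SMD raises the barrier by 0.5 kcal/mol in acetonitrile and raises it by 0.1 kcal/mol in toluene: both count as about the same as in the gas phase. The conductor-like model and SMD lie within 0.5 kcal/mol of each other in the barrier, for each solvent. By charge is meant the IAO charge. The labelled atoms are the six carbons C5, C1, C9, C6, C4 and C8 of the chain as drawn, where C8-C5 forms, C6-C9 breaks, C1-C5 and C8-C4 drop to single bonds, and C9-C1 and C4-C6 rise to double bonds. The labelled atoms bear about as much charge, whatever its sign, at the transition state as at the reactant end of the path. Of every 100 steps computed alike whose labelled atoms bear about as much charge, signs aside, at the transition state, acetonitrile in the conductor-like model lowers the barrier in 51, leaves it about the same in 33 and raises it in 16: this step is one of the 16 with the higher barrier; in SMD acetonitrile leaves this step's barrier about the same. B3LYP-D3(BJ)/def2-SVP puts this step's gas-phase barrier too low: on the same geometries ωB97M-V/def2-TZVP gives 43.3 kcal/mol.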